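Student: How high is the barrier when `C/C(N=O)=N\O` closes to `Cc1non1O`, and what does the transition state look like?

Tutor: Let me begin with what a forecaster thought on seeing only the two structures. The forecaster pictured the step as a closure across the two ends of a conjugated chain of four atoms. It reasoned that two pi bonds would be traded for one new sigma bond and one remaining pi bond in the ring. The forecaster expected such a closure to a small ring to be costly. It thought that the lone pairs of the three ring heteroatoms would repel one another across short distances. It also reasoned that the oxime nitrogen would have to pyramidalise and give up its conjugation with the neighbouring carbon. The forecaster judged that neither the methyl group nor the hydroxyl group would alter this view. The product was expected to lie well above the open reactant in energy. The forecaster inferred from this that the transition state should be late, and that the new bond should already be fairly short there. The barrier was expected to be of the size that the forecaster associated with forbidden-like closures of heteroatom chains.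

Now the structures themselves, with their labels: `C/[C:7]([N:3]=[O:2])=[N:5]\O>>C[c:7]1[n:3][o:2][n:5]1O`. C7 carries the methyl group, the nitroso group through N3, and the oxime nitrogen N5, which bears the hydroxyl group. The nitroso oxygen is O2. The one bond that has to be made is N5-O2, which forms and closes the ring. At the transition state the reacting atoms C7, N3, O2 and N5 form a ring of four atoms.

What does the new bond look like at the saddle point? The optimised structure has an N5-O2 distance of 1.90 Å at the transition state, and on this length the forecast of 1.80 Å for N5-O2 is 0.10 Å shorter than the calculated value and counts as a hit. For reference, the closed ring shows an N5-O2 distance of 1.48 Å at the product end of the path.

How far has the bonding come? A word on definitions: the charges are IAO charges and the bond orders are of Wiberg's kind, in the IAO basis, at B3LYP-D3(BJ)/def2-SVP. The new contact carries an N5-O2 bond order of 0.58 at the transition state. Around the ring one finds a C7-N5 bond order of 1.16, a C7-N3 bond order of 1.59 and an N3-O2 bond order of 1.27. The two ends of the new bond can be followed by their charges. N5 goes from a charge of -0.08 e on N5 at the reactant end of the path to a charge of -0.01 e on N5 at the transition state. O2 goes from a charge of -0.22 e on O2 at the reactant end of the path to a charge of -0.24 e on O2 at the transition state. As for the course of these changes, along the path the bonds change in one stage. In terms of progress, N5-O2 has covered 60% of the way to its product bond order at the transition state. That brings us to the position of the saddle point: the blind forecast that the transition state would be late holds: the saddle point is late.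

Finally the energies, with their convention: barriers are counted from the minimum at the reactant end of the path; unless something else is named they are given in electronic energy, in the gas phase, at ωB97M-V/def2-TZVP//B3LYP-D3(BJ)/def2-SVP. The ring closure comes with a reaction energy in electronic energy between the minima at the two ends of the path at ωB97M-V/def2-TZVP//B3LYP-D3(BJ)/def2-SVP in the gas phase that comes to 22.2 kcal/mol. The climb to the saddle point answers your opening question; the calculation finds a barrier in electronic energy above the minimum at the reactant end of the path at ωB97M-V/def2-TZVP//B3LYP-D3(BJ)/def2-SVP in the gas phase that comes to 39.6 kcal/mol. The blind forecast of 45.0 kcal/mol for the barrier in electronic energy above the minimum at the reactant end of the path at ωB97M-V/def2-TZVP//B3LYP-D3(BJ)/def2-SVP in the gas phase lies 5.4 kcal/mol over the calculated value.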